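Start with what is drawn, and take nothing beyond it: `C[CH2:3][OH:6].C[Si](C)(C)C[N:5]=[CH2:4]>>C[CH:3]=[O:6].C[Si](C)(C)C[NH:5][CH3:4]`. On the left, C3 carries a methyl group, the oxygen O6 and the hydrogen H3, and O6 carries H6. In the partner, C4 is the methylene end of a double bond to N5, and N5 bears a trimethylsilylmethyl group, with the silicon one carbon away from the nitrogen. What has to change for the right-hand side to exist? H3 must pass from C3 to C4, and H6 from O6 to N5. Thus H3-C4 and H6-N5 form, while H3-C3 and O6-H6 break. C3-O6 rises to a double bond, and C4-N5 drops to a single bond. The step drawn here, read from left to right, is an uncatalysed transfer of two hydrogens from an alcohol to an imine.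

The drawing carries no energy, and a sceptic asks next where any energy comes from. The saddle point and the minima on both sides were optimised at B3LYP-D3(BJ)/def2-SVP, and every other level named below is a single point on those geometries. Three things are open. How high is the barrier at the level of the geometry? What is the energy balance between the two sides? And how far does each number differ at the other levels?

The setting, unless another is named: electronic energy, B3LYP-D3(BJ)/def2-SVP, the gas phase, with a barrier measured from the separated molecules. The calculation arrives at a 19.0 kcal/mol barrier at B3LYP-D3(BJ)/def2-SVP in the gas phase, in electronic energy, above the separated molecules. The step carries a reaction energy of -7.9 kcal/mol at B3LYP-D3(BJ)/def2-SVP in the gas phase, in electronic energy, between the separate, relaxed molecules of the two sides.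

Is that barrier tied to the level that produced it? Only another level can say, and the first to ask is M06-2X/def2-TZVP. Single points on those structures yield a 29.7 kcal/mol barrier at M06-2X/def2-TZVP//B3LYP-D3(BJ)/def2-SVP in the gas phase, in electronic energy, above the separated molecules. For the two sides they yield a reaction energy of -5.3 kcal/mol at M06-2X/def2-TZVP//B3LYP-D3(BJ)/def2-SVP in the gas phase, in electronic energy, between the separate, relaxed molecules of the two sides. What is the shift against the level of the geometry? Set against B3LYP-D3(BJ)/def2-SVP, M06-2X/def2-TZVP//B3LYP-D3(BJ)/def2-SVP raises the barrier, counted from the separated molecules, by 10.7 kcal/mol; both barriers are in electronic energy in the gas phase.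

Does a second single point give the same shift? Turn to ωB97M-V/def2-TZVP. Here the saddle point stands at a 29.7 kcal/mol barrier at ωB97M-V/def2-TZVP//B3LYP-D3(BJ)/def2-SVP in the gas phase, in electronic energy, above the separated molecules. The two sides come out with a reaction energy of -6.7 kcal/mol at ωB97M-V/def2-TZVP//B3LYP-D3(BJ)/def2-SVP in the gas phase, in electronic energy, between the separate, relaxed molecules of the two sides. Set against B3LYP-D3(BJ)/def2-SVP, ωB97M-V/def2-TZVP//B3LYP-D3(BJ)/def2-SVP raises the barrier, counted from the separated molecules, by 10.7 kcal/mol; both barriers are in electronic energy in the gas phase.

One level remains to be asked: ωB97X-D/6-311+G(d,p). Its single points yield a 27.2 kcal/mol barrier at ωB97X-D/6-311+G(d,p)//B3LYP-D3(BJ)/def2-SVP in the gas phase, in electronic energy, above the separated molecules. For the two sides the entry is a reaction energy of -7.6 kcal/mol at ωB97X-D/6-311+G(d,p)//B3LYP-D3(BJ)/def2-SVP in the gas phase, in electronic energy, between the separate, relaxed molecules of the two sides. And the shift for this last level? Set against B3LYP-D3(BJ)/def2-SVP, ωB97X-D/6-311+G(d,p)//B3LYP-D3(BJ)/def2-SVP raises the barrier, counted from the separated molecules, by 8.2 kcal/mol; both barriers are in electronic energy in the gas phase.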